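The forecaster thought at once of a hydrogen shift between neighbouring carbons tied to the closing of a three-membered ring. Let us put both structures on the board and see what that thought rests on. The reactant is `[H]/N=[CH:8]\[CH:3]=[C:9](O)O` and the product is `[H]/N=[C:8]1\[C:9](O)(O)[CH2:3]1`.

We read the changes off the drawings. In the reactant H8 sits on C8, the carbon of the imine group, and C8 is bonded to C3. In the product the former H8 sits on C3. That means C8-H8 breaks and C3-H8 forms. The carbon that bears the two hydroxyl groups is C9, and C9-C8 forms, so a ring of three carbons closes. The double bond C9-C3 drops to a single bond. The reacting atoms at the saddle point make a ring of four atoms: H8, C8, C3 and C9.

Now the reasoning toward the barrier. The forecaster reasoned that bending the chain to bring its two outer carbons within reach would destroy the delocalisation along it. It thought that a hydrogen bridging two carbons which are both rehybridising would be costly in itself, but it was mistaken that both rehybridise: of the two only C3 does, while C8 is a trigonal imine carbon in both reactant and product. The forecaster argued that the small ring with its exocyclic double bond would add to the cost. It reasoned that the two hydroxyl groups and the imine nitrogen could give some help, and that this help would not outweigh the losses. A very high barrier was what the forecaster expected.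

For the geometry, the forecaster pictured the hydrogen between its two carbons. It thought that the breaking bond would be only somewhat stretched, and that the forming bond would be a little longer than the breaking one. The forecaster assumed that the product would lie above the reactant, and it concluded that the transition state should be central.

We turn to the calculation, geometry before energy. The saddle point shows 1.28 Å for C3-H8 and 2.54 Å for C9-C8 and 1.42 Å for C8-H8 at the transition state. The guess that the forming bond to hydrogen would be a little longer than the breaking one does not hold. For the electronic side we need a convention: the charges are IAO charges and the bond orders are of Wiberg's kind, in the IAO basis, at B3LYP-D3(BJ)/def2-SVP on the data set's geometries. At the hydrogen we find a C8-H8 bond order of 0.40 at the transition state and a C3-H8 bond order of 0.47. On the ring bond, the bond order of C9-C8 at the transition state, 0.27, is smaller than that of C3-H8, 0.47. The old double bond shows a C9-C3 bond order of 1.36 at the transition state. On how far each has come: C8-H8 stands at 58% of its change in bond order, and C3-H8 stands at 51% of its change in bond order. For the ring closure, C9-C8 stands at 29% of its change in bond order. Over the whole set, the three forming and breaking bonds have made 46% of their change in bond order on average. The charges give a charge of 0.22 e on H8 and a charge of -0.23 e on C3.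

Now we need energies, and a word on how we count them: barriers are counted from the reactant as the data set optimised it on its own; unless something else is named they are given in electronic energy, in the gas phase, at B3LYP-D3/TZVP. The RGD1 data set reports no path followed from this saddle point at a DFT level; it assigned the saddle point to this reaction with a trained classifier; the energies, at B3LYP-D3/TZVP, are the set's own, and the bond orders and charges are ours, at B3LYP-D3(BJ)/def2-SVP on the set's geometries. The calculation gives a barrier in electronic energy at B3LYP-D3/TZVP in the gas phase (above the reactant as the data set optimised it on its own) that comes to 108.7 kcal/mol. For the two sides it gives a reaction energy of 30.6 kcal/mol in electronic energy at B3LYP-D3/TZVP in the gas phase (between the molecules of the two sides, each as the data set optimised it on its own). The way back has a reverse barrier in electronic energy at B3LYP-D3/TZVP in the gas phase (above the product as the data set optimised it on its own) that comes to 78.1 kcal/mol.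

We go through the items one by one. On the barrier: the blind forecast of 78.0 kcal/mol for the barrier in electronic energy at B3LYP-D3/TZVP in the gas phase (above the reactant as the data set optimised it on its own) lies 30.7 kcal/mol under the calculated value. On the forming bond to hydrogen: the blind forecast of 1.38 Å for C3-H8 at the transition state is 0.10 Å longer than the calculated value and counts as a hit. On the breaking bond to hydrogen: the forecast of 1.30 Å for C8-H8 is 0.12 Å shorter than the calculated value and counts as a hit. On the position of the saddle point: the blind forecast that the transition state would be central holds: the transition state is central.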